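Start with what is drawn. The reactant `[CH2:10]=[CH:5][CH2:1][O:11][c:7]1[cH:9]c[cH:6][cH:4][c:12]1C1CCC1` is a benzene ring that carries an allyloxy group on C7 and a cyclobutyl group on the neighbouring ring carbon C12. The allyl chain runs from O11 through C1 and C5 to the terminal methylene C10. In the product `[CH2:1]=[CH:5][CH2:10][C@:12]1(C2CCC2)[CH:4]=[CH:6]C=[CH:9][C:7]1=[O:11]` the allyl group sits on C12, joined through C10, and O11 has become a ketone oxygen on C7. Two events define the step: C12-C10 forms and O11-C1 breaks, with the allyl double bond shifting from C5-C10 to C1-C5 as they do. C12 ends up with four carbon neighbours and no hydrogen, and the ring is drawn as a cyclohexadienone. At the saddle point six of the labelled atoms make up a ring, in the boat shape.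

From the structures alone the forecaster reasoned that the parent shift through a chair would set the baseline for the barrier. It reasoned that the boat arrangement would add a penalty on top of that. The forecaster thought that making the new bond at a carbon already bearing the cyclobutyl group should add some more. For the reaction energy, the forecaster argued that giving up the benzene ring's special stabilisation would be offset by a strong carbonyl bond and a new carbon-carbon single bond, so that the product should lie somewhat above the reactant.

Now to the computed values, and the convention comes with them: what follows is electronic energy at ωB97M-V/def2-TZVP on geometries from B3LYP-D3(BJ)/def2-SVP in the gas phase wherever nothing else is named, with each barrier counted from the reactant at its lowest located minimum. For the saddle point the calculation finds a barrier in electronic energy above the reactant at its lowest located minimum at ωB97M-V/def2-TZVP//B3LYP-D3(BJ)/def2-SVP in the gas phase that comes to 44.6 kcal/mol. On the height of the climb, the blind forecast of 38.0 kcal/mol for the barrier in electronic energy above the reactant at its lowest located minimum at ωB97M-V/def2-TZVP//B3LYP-D3(BJ)/def2-SVP in the gas phase came out 6.6 kcal/mol too low. The product side comes out with a 9.2 kcal/mol reaction energy in electronic energy between the separate, relaxed molecules of the two sides at ωB97M-V/def2-TZVP//B3LYP-D3(BJ)/def2-SVP in the gas phase. The blind forecast of 4.0 kcal/mol for the reaction energy in electronic energy between the separate, relaxed molecules of the two sides at ωB97M-V/def2-TZVP//B3LYP-D3(BJ)/def2-SVP in the gas phase came out 5.2 kcal/mol too low.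

The same saddle point can be counted from another starting point. Following the path back from it to the nearest minimum yields a barrier in electronic energy above the minimum at the reactant end of the path at ωB97M-V/def2-TZVP//B3LYP-D3(BJ)/def2-SVP in the gas phase that comes to 42.6 kcal/mol.

The other thing that can be varied is the level of theory on fixed geometries. Set side by side, keeping the structures of the saddle point and of the minima on both sides as B3LYP-D3(BJ)/def2-SVP gave them, the barrier in electronic energy above the reactant at its lowest located minimum in the gas phase is 37.2 kcal/mol at B3LYP-D3(BJ)/def2-SVP, 35.7 kcal/mol at B3LYP-D3(BJ)/6-31G(d), 34.9 kcal/mol at B3LYP-D3(BJ)/def2-TZVP, 42.3 kcal/mol at ωB97X-D/6-311+G(d,p) and 44.6 kcal/mol at ωB97M-V/def2-TZVP. Taking the shifts one at a time, set against B3LYP-D3(BJ)/def2-SVP, B3LYP-D3(BJ)/6-31G(d)//B3LYP-D3(BJ)/def2-SVP lowers the barrier, counted from the reactant at its lowest located minimum, by 1.5 kcal/mol, both in electronic energy in the gas phase. With the triple-zeta basis, set against B3LYP-D3(BJ)/def2-SVP, B3LYP-D3(BJ)/def2-TZVP//B3LYP-D3(BJ)/def2-SVP lowers the barrier, counted from the reactant at its lowest located minimum, by 2.3 kcal/mol, both in electronic energy in the gas phase. For the range-separated functional, set against B3LYP-D3(BJ)/def2-SVP, ωB97X-D/6-311+G(d,p)//B3LYP-D3(BJ)/def2-SVP raises the barrier, counted from the reactant at its lowest located minimum, by 5.0 kcal/mol, both in electronic energy in the gas phase.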